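Start with the ring as drawn, `C[C:3]1=[C:2](O)[O:5][NH:1][N:9]1C`. It has five members: C3, C2, O5, N1 and N9. C3 carries a methyl group and is doubly bonded to C2, which carries a hydroxyl group. C2 is also tied to the ring oxygen O5. O5 is joined to N1, which has one hydrogen, and N1 is joined to N9, which carries its own methyl group and closes the ring back to C3.

The products are `C/[N:9]=[NH+:1]/[O-:5]` and `C[C:3]#[C:2]O`. Reading one side against the other, the ring falls into two fragments. N9-C3 breaks and C2-O5 breaks. The two carbons leave as one unit, with methyl and hydroxyl still attached, and C2-C3, drawn double in the ring, is drawn triple in the alkyne product. The three heteroatoms leave as the other unit, in which N9-N1 rises to a double bond, N1 bears a formal positive charge and O5 a formal negative one. At the saddle point the reacting atoms form a ring of five atoms. The saddle point and the minima on either side of it were optimised at B3LYP-D3(BJ)/def2-SVP; all other levels here are single points on those structures.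

For somebody who wants to use a quoted barrier, the open questions are practical ones. How high is the climb for taking this ring apart? By how much does that figure move when the level is changed, and in which direction? What does the dispersion term contribute?

A convention is needed before any energy appears: unless something else is named, an energy here is an electronic energy at B3LYP-D3(BJ)/def2-SVP in the gas phase, and a barrier is counted from the minimum at the reactant end of the path.

The shifts come ahead of the barriers. Staying with the same basis set and asking only about the dispersion term, at B3LYP-D3(BJ)/def2-SVP, in electronic energy, the D3(BJ) dispersion term moves the barrier, counted from the minimum at the reactant end of the path, by 0.0 kcal/mol, which counts as about the same. Going on to the next level in the series, set against B3LYP-D3(BJ)/def2-SVP, M06-2X/def2-TZVP//B3LYP-D3(BJ)/def2-SVP raises the barrier, counted from the minimum at the reactant end of the path, by 8.7 kcal/mol, both in electronic energy in the gas phase. For the remaining level, set against B3LYP-D3(BJ)/def2-SVP, ωB97M-V/def2-TZVP//B3LYP-D3(BJ)/def2-SVP raises the barrier, counted from the minimum at the reactant end of the path, by 9.4 kcal/mol, both in electronic energy in the gas phase.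

Now the barriers themselves, in the same order: keeping the structures of the saddle point and of the minima on both sides as B3LYP-D3(BJ)/def2-SVP gave them, the barrier in electronic energy above the minimum at the reactant end of the path in the gas phase is 56.6 kcal/mol at B3LYP-D3(BJ)/def2-SVP, 56.6 kcal/mol at B3LYP/def2-SVP, 65.3 kcal/mol at M06-2X/def2-TZVP and 66.0 kcal/mol at ωB97M-V/def2-TZVP.

That leaves the other end of the path, the two fragments set against the intact ring. The geometry's own level shows a reaction energy in electronic energy between the minima at the two ends of the path at B3LYP-D3(BJ)/def2-SVP in the gas phase that comes to 24.6 kcal/mol. Leaving the dispersion term out, the calculation finds a reaction energy in electronic energy between the minima at the two ends of the path at B3LYP/def2-SVP//B3LYP-D3(BJ)/def2-SVP in the gas phase that comes to 22.2 kcal/mol. Next in the series comes a reaction energy in electronic energy between the minima at the two ends of the path at M06-2X/def2-TZVP//B3LYP-D3(BJ)/def2-SVP in the gas phase that comes to 30.9 kcal/mol. The series closes with a reaction energy in electronic energy between the minima at the two ends of the path at ωB97M-V/def2-TZVP//B3LYP-D3(BJ)/def2-SVP in the gas phase that comes to 32.0 kcal/mol.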